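`C[CH3:3].C[N:8](N)[C:4]#N`

Let us read the board first. C3 carries a methyl group and its hydrogens, one of them H3. N8 carries a methyl group, an amino group and the cyano group, joined through C4. The reaction as drawn is `C[CH3:3].C[N:8](N)[C:4]#N>>C[NH:8]N.C[CH2:3][C:4]#N`. We read four changes off it: C4-C3 forms and N8-H3 forms, while C3-H3 breaks and N8-C4 breaks. The reacting atoms form a ring of four atoms at the transition state.

What would one expect from these structures alone? The forecaster reasoned that nothing here is activated. It thought C3-H3 a strong unpolarized bond with no neighbouring group to help. It argued that a ring of four partly bonded atoms with a hydrogen in one corner should overlap poorly. The forecaster inferred a figure for the barrier from these two points. The forecaster judged the trade of bonds near neutral or slightly favourable, so the transition state should sit close to the middle of the path. The forecaster argued that the hydrogen must leave C3 well before N8 can take it, so C3-H3 should change ahead of N8-H3. It reasoned that hydrogen migration and the joining of C4 to C3 would be poorly coupled in such a ring. The path would then run in two stages, with hydrogen transfer first and the move of C4 onto C3 second.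

Now we walk the path, and we fix our terms for the walk: unless something else is named, an energy here is an electronic energy at B3LYP-D3(BJ)/def2-SVP in the gas phase, and a barrier is counted from the complex of the two partners. The bond orders are of Wiberg's kind, in the IAO basis. Let us watch H3 between C3 and N8, and C4 between N8 and C3. 24% into the stretch of the path in which the bonds change, the electronic energy at B3LYP-D3(BJ)/def2-SVP in the gas phase stands at 69.3 kcal/mol above the complex of the two partners; C4-C3 is 2.12 Å long (bond order 0.16), N8-H3 is 1.53 Å long (0.14), C3-H3 is 1.18 Å long (0.68), N8-C4 is 1.45 Å long (0.97).

Where does the transition state lie? The transition state lies at 33% of the stretch of the path in which the bonds change.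

How high is it? The calculation gives an 88.3 kcal/mol barrier in electronic energy above the complex of the two partners at ωB97M-V/def2-TZVP//B3LYP-D3(BJ)/def2-SVP in the gas phase. The optimised path itself has an 87.2 kcal/mol barrier in electronic energy above the complex of the two partners at B3LYP-D3(BJ)/def2-SVP in the gas phase. The blind forecast of 68.0 kcal/mol for the barrier in electronic energy above the complex of the two partners at B3LYP-D3(BJ)/def2-SVP in the gas phase lies 19.2 kcal/mol under the calculated value.

Next, the position of this saddle point by its bonds: the blind forecast that the transition state would be central holds: the four forming and breaking bonds have made 46% of their change in bond order at the transition state, on average: by that measure (under 40% early, over 60% late) it is central; where it lies on the way, in per cent of the stretch, is another measure.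

Do the bonds change together or one after the other? The blind forecast that C3-H3 would change before N8-H3 along the path does not hold: along the path C3-H3 and N8-H3 change together. Around H3, C3-H3 is half changed at 29% of the stretch of the path in which the bonds change, and N8-H3 is half changed at 32% of that stretch. Along the path N8-C4 lags behind C3-H3, and along the path N8-C4 lags behind N8-H3.

And the shape of the whole path? The blind forecast that the path would run in two stages does not hold: the path has a single stage.

We turn now to C4, the atom that moves from N8 to C3. 74% into the stretch of the path in which the bonds change, the electronic energy at B3LYP-D3(BJ)/def2-SVP in the gas phase stands at 34.5 kcal/mol above the complex of the two partners; C4-C3 is 1.63 Å long (bond order 0.94), N8-H3 is 1.01 Å long (0.88), C3-H3 is 2.24 Å long (0.01), N8-C4 is 1.75 Å long (0.43). The point at 74% of that stretch is not the path's end: its energy stands 44.0 kcal/mol above the minimum at the product end of the path. The whole step comes to a -9.5 kcal/mol reaction energy in electronic energy between the minima at the two ends of the path at B3LYP-D3(BJ)/def2-SVP in the gas phase.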